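`C[CH:9](N)O.C[N:6]=[N+:7]=[CH-:3]`

The bonds we have to make are C9-C3 and N6-H9, the bond we have to break is C9-H9, and all three stand in the reaction as we write it on the board: `C[CH:9](N)O.C[N:6]=[N+:7]=[CH-:3]>>C[NH:6]/[N:7]=[CH:3]\[C:9](C)(N)O`. Let us take the two molecules on the left one at a time.

We begin with `C[CH:9](N)O`. Its C9 carries a methyl group, an amino group, a hydroxyl group and the hydrogen H9. Beside it we write `C[N:6]=[N+:7]=[CH-:3]`. Here N6 carries a methyl group and is joined to N7, which bears the formal positive charge, and C3 at the other end bears the formal negative charge.

Now the right-hand side, `C[NH:6]/[N:7]=[CH:3]\[C:9](C)(N)O`. In this structure N6 holds the former H9 and its methyl group, and C3 is joined to C9, which still carries its methyl, amino and hydroxyl groups. N6-N7 drops to a single bond. C3-N7 is drawn as a double bond on both sides. So H9 has to pass from C9 to N6, and C9 has to take up C3.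

In the calculation, the reacting atoms C9, H9, N6, N7 and C3 form a ring of five atoms at the transition state. The path runs in one stage. One note on our bookkeeping for the bonds: bond orders are Wiberg bond orders in the IAO basis and charges are IAO charges.

Where on that path does the transition state lie? The transition state lies at 20% of the stretch of the path in which the bonds change. Judged by how far the bond changes have come, the transition state is central.

Now we want energies, and our convention goes on the board: barriers are counted from the complex of the two partners; unless something else is named they are given in electronic energy, in the gas phase, at B3LYP-D3(BJ)/def2-SVP. How high is the climb to the transition state? The calculation finds a barrier in electronic energy above the complex of the two partners at B3LYP-D3(BJ)/def2-SVP in the gas phase that comes to 49.2 kcal/mol. Right beside it we write a barrier in electronic energy above the complex of the two partners at ωB97M-V/def2-TZVP//B3LYP-D3(BJ)/def2-SVP in the gas phase that comes to 52.3 kcal/mol.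

Next we turn to H9 and to the pair C9 and C3. Where does H9 stand, and how do C9 and C3 stand to one another? 51% into the stretch of the path in which the bonds change, the electronic energy at B3LYP-D3(BJ)/def2-SVP in the gas phase stands at 37.6 kcal/mol above the complex of the two partners; C9-C3 is 2.48 Å long (bond order 0.53), N6-H9 is 1.03 Å long (0.81), C9-H9 is 1.82 Å long (0.09).

We keep our eyes on C9 and C3, and on N6 with the former H9. 100% into that stretch the energy stands at 3.3 kcal/mol; C9-C3 is 1.95 Å long (bond order 0.79), N6-H9 is 1.02 Å long (0.87), C9-H9 is 2.02 Å long (0.02). At 100% of that stretch the path is not yet at its end: the energy there lies 44.9 kcal/mol above the minimum at the product end of the path. The path as a whole has a reaction energy of -41.6 kcal/mol in electronic energy between the minima at the two ends of the path at B3LYP-D3(BJ)/def2-SVP in the gas phase.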